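`C[N+:2]([CH-:3][C:7](Cl)=[CH2:6])=[CH2:4]>>C[N:2]1[CH:3]=[C:7](Cl)[CH2:6][CH2:4]1` and `C[N+:2]([CH-:3][C:7](C(F)(F)F)=[CH2:6])=[CH2:4]>>C[N:2]1[CH:3]=[C:7](C(F)(F)F)[CH2:6][CH2:4]1`

The two reactions shown share their class: either one, taken from left to right as drawn, is a 1,5-electrocyclisation of a C-vinyl azomethine ylide.

One thing separates the two: the group on C7, a chlorine atom in the chloro member and a trifluoromethyl group, attached through its carbon, in the trifluoromethyl member. Everything else in these notes goes for both members. On the left-hand side stands an open chain. N2 carries a methyl group and the formal positive charge, and it is double-bonded to the methylene carbon C4. N2 also bonds to C3, a carbon with one hydrogen and the formal negative charge. C3 bonds to C7, and C7 is double-bonded to the terminal methylene carbon C6. On the right-hand side stands a neutral five-membered ring of one nitrogen and four carbons. C4-C6 is the new bond, and it closes this ring. On that side N2-C4 drops to a single bond, C7-C6 drops to a single bond, C3-C7 rises to a double bond, and both formal charges are gone. The changed group sits on C7 on each side, directly on an atom whose bonds change. On the left C7 carries the double bond to C6; on the right it carries the double bond to C3. C6, one end of the new bond, is its direct neighbour, and C4, the other end, lies two bonds from C7 in the ring.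

Neither the kind of energy nor the level changes: each number is an electronic reaction energy at B3LYP-D3(BJ)/def2-SVP; for both members the reaction energy is taken between the reactant and the product, each at its lowest located minimum, right-hand side less left-hand side; the structures of reactants and products were optimised once, in the gas phase, and both media use them; reaction energies are ranked with their signs, the more negative being the lower, and not ranked at 1.0 kcal/mol or less apart.

The chloro member's reaction energy in the gas phase amounts to -36.3 kcal/mol, the trifluoromethyl member's to -41.1 kcal/mol; the difference comes to 4.8 kcal/mol, and the lower value belongs to the trifluoromethyl member.

In a conductor-like polarizable continuum model of toluene the chloro member shows a reaction energy of -35.1 kcal/mol, the trifluoromethyl member one of -40.4 kcal/mol; the two differ by 5.3 kcal/mol, with the trifluoromethyl member the lower.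

Subtracting the chloro member's reaction energy from the trifluoromethyl member's gives the energy of a formal exchange: the trifluoromethyl member's reaction forwards, the chloro member's backwards.

The shifts from the gas phase to the conductor-like model of toluene are +1.2 kcal/mol (the chloro member) and +0.7 kcal/mol (the trifluoromethyl member); the difference was -4.8 kcal/mol and becomes -5.3 kcal/mol: a change of 0.5 kcal/mol.

The count for this class covers 122 pairs built from 78 reactions: this change of medium shifts a reaction energy by 0.9 kcal/mol and the difference within a pair by 0.4 kcal/mol, median sizes; in eight pairs out of ten the difference changes by at most 0.7 kcal/mol; a lower member can be named in the gas phase in 107 pairs: in the conductor-like model of toluene the same member is lower in 100, the other in none, and the call is too close in 7; this pair is part of that count.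

Looking ahead to the next pair of this class, no correction is applied: the difference in the gas phase is taken over in the conductor-like model of toluene, and eight times out of ten that misses by 0.7 kcal/mol or less; the ranking is kept in 100 of 107 ranked pairs; the 0.4 kcal/mol of a difference compares with 0.9 kcal/mol for a reaction energy on its own: at least double; the 0.7 kcal/mol reflects how the differences scatter, not how accurate the continuum model is.

Held against that rule, this pair's difference changes by 0.5 kcal/mol, within the rule's 0.7 kcal/mol; the ranking is the same both times: the trifluoromethyl member lies lower in the gas phase and in the conductor-like model of toluene.

How often such an estimate holds was counted on some computed cases of the class; for further cases it may hold less often.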